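`Br[C:8]([CH:7]=[CH2:3])=[CH2:1].C[C:5](C1CC1)=[S:4]`

Which bonds are new and which are gone when this bromine-bearing diene and this thiocarbonyl compound combine, and what sits at the reacting atoms?

A bromine atom sits on C8 of the diene `Br[C:8]([CH:7]=[CH2:3])=[CH2:1]`, right next to the methylene end C1, while C7, which carries one hydrogen, stands next to the other methylene end, C3. In the thiocarbonyl compound `C[C:5](C1CC1)=[S:4]`, the carbon C5 carries a methyl group and a cyclopropyl group and is double-bonded to the sulfur S4. The product side is `C[C@:5]1(C2CC2)[CH2:3][CH:7]=[C:8](Br)[CH2:1][S:4]1`.

The step drawn here, read from left to right, is a hetero-Diels-Alder reaction of a diene with a thiocarbonyl compound.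

Two bonds form, C3-C5 and C1-S4, so sulfur ends up on the methylene end beside the bromine-bearing carbon, and C5 on the methylene end beside C7. The product is a six-membered ring made of S4, C5, C3, C7, C8 and C1. C3-C7, C8-C1 and C5-S4 each drop to a single bond, and C7-C8 rises to a double bond. C5 carries four different groups on the product side and is drawn as a stereocentre of one configuration.

By reaction energy is meant the difference between the separate, relaxed molecules of the two sides; all energies are electronic energies in the gas phase; both levels are run on one set of geometries, from B3LYP-D3(BJ)/def2-SVP.

At B3LYP/def2-SVP this step's reaction energy is -24.2 kcal/mol; at B3LYP-D3(BJ)/def2-SVP it is -34.1 kcal/mol: a shift of -9.9 kcal/mol.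

In this class, with 160 steps counted, the shift has a median of -11.5 kcal/mol, eight of ten from -14.2 kcal/mol to -7.9 kcal/mol; this step, not one of those counted, lies inside that span.

For a further step in this class, the class's rule gives that step's reaction energy at B3LYP-D3(BJ)/def2-SVP as the one at B3LYP/def2-SVP less 11.5 kcal/mol; 3.6 kcal/mol is the margin (how far that span reaches from its median); it is the shift's spread that the margin measures: how near either level comes to the true value is another matter.

Worked on this step, -24.2 kcal/mol less 11.5 kcal/mol makes -35.7 kcal/mol, against -34.1 kcal/mol at B3LYP-D3(BJ)/def2-SVP, 1.6 kcal/mol away, inside the margin; the rule aside, 9.9 kcal/mol separates the value at B3LYP/def2-SVP from the value at B3LYP-D3(BJ)/def2-SVP.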